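How high is the barrier for `C[C:8](=O)[NH:2][CH2:6][C:7](N)=O>>[NH:2]=[CH2:6].C[C:8](=O)[C:7](N)=O`, and how much does that number depend on the level of theory?

Start with the bonds. C7-C8 is the new bond, joining the amide carbon to the acetyl carbon C8. C6-C7 breaks, N2-C8 breaks, and C6-N2 rises to a double bond. Read from the drawn structures, N2 and C6 leave as a small molecule of their own, while C8 keeps its methyl group and its oxygen and takes on C7 with the amide group. The step passes through a saddle point at which the reacting atoms C6, C7, C8 and N2 form a ring of four atoms.

That saddle point and the minima on both sides were optimised at B3LYP-D3(BJ)/def2-SVP in the gas phase. Each of the other levels is a single point on those geometries.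

Three questions are open. How high is the barrier at the level of the optimisation? What does each of the other levels give? And how large is each shift against the optimisation's own level?

For everything below, energies are given in electronic energy at B3LYP-D3(BJ)/def2-SVP in the gas phase, unless something else is named, and a barrier is counted from the minimum at the reactant end of the path.

The optimisation's own level yields a 96.1 kcal/mol barrier in electronic energy above the minimum at the reactant end of the path at B3LYP-D3(BJ)/def2-SVP in the gas phase. Keeping the basis set of the optimisation, the next level on those geometries comes out as a 97.7 kcal/mol barrier in electronic energy above the minimum at the reactant end of the path at B3LYP/def2-SVP//B3LYP-D3(BJ)/def2-SVP in the gas phase. A different functional with a different basis set brings a 97.9 kcal/mol barrier in electronic energy above the minimum at the reactant end of the path at M06-2X/def2-TZVP//B3LYP-D3(BJ)/def2-SVP in the gas phase. Another functional on that second basis set brings a 97.8 kcal/mol barrier in electronic energy above the minimum at the reactant end of the path at ωB97M-V/def2-TZVP//B3LYP-D3(BJ)/def2-SVP in the gas phase.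

Now the two ends of the path. The optimisation's own level yields a reaction energy in electronic energy between the minima at the two ends of the path at B3LYP-D3(BJ)/def2-SVP in the gas phase that comes to 37.8 kcal/mol. The next level on the same geometries has a reaction energy in electronic energy between the minima at the two ends of the path at B3LYP/def2-SVP//B3LYP-D3(BJ)/def2-SVP in the gas phase that comes to 37.5 kcal/mol. The level after that has a reaction energy in electronic energy between the minima at the two ends of the path at M06-2X/def2-TZVP//B3LYP-D3(BJ)/def2-SVP in the gas phase that comes to 38.0 kcal/mol. The remaining one has a reaction energy in electronic energy between the minima at the two ends of the path at ωB97M-V/def2-TZVP//B3LYP-D3(BJ)/def2-SVP in the gas phase that comes to 36.9 kcal/mol.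

Back to the saddle point, with each level set against the optimisation's own, in the same order. To begin with, going from B3LYP-D3(BJ)/def2-SVP to B3LYP/def2-SVP//B3LYP-D3(BJ)/def2-SVP, in electronic energy in the gas phase, raises the barrier, counted from the minimum at the reactant end of the path, by 1.6 kcal/mol. Next, going from B3LYP-D3(BJ)/def2-SVP to M06-2X/def2-TZVP//B3LYP-D3(BJ)/def2-SVP, in electronic energy in the gas phase, raises the barrier, counted from the minimum at the reactant end of the path, by 1.8 kcal/mol. And lastly, going from B3LYP-D3(BJ)/def2-SVP to ωB97M-V/def2-TZVP//B3LYP-D3(BJ)/def2-SVP, in electronic energy in the gas phase, raises the barrier, counted from the minimum at the reactant end of the path, by 1.6 kcal/mol.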